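How high is the barrier of this step, and which number deserves that name?

Begin with the groups on the reacting atoms, as drawn: `C/[C:2](C1OCCO1)=[S+:3]\[O-:7].FC(F)(F)[CH:1]=[CH2:9]>>C[C@@:2]1(C2OCCO2)[S:3][O:7][CH2:9][C@@H:1]1C(F)(F)F`. C2 carries a methyl group and a five-membered ring with two oxygens, and it is double-bonded to S3. S3 carries a positive charge and is joined to O7, which carries a negative one. On the alkene, C1 bears the trifluoromethyl group and C9 is the bare methylene end. In the product C2-C1 and O7-C9 are new bonds, and C2-S3 and C1-C9 each drop to a single bond. A ring of five atoms closes: C2, S3, O7, C9 and C1.

As drawn, from left to right, this step is a 1,3-dipolar cycloaddition of a sulfine (a thiocarbonyl oxide) to an alkene.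

The forecaster judged the sulfine a weak and poorly polarised dipole. It reasoned that such a dipole should react with some reluctance. It also expected bonding at C2 to cost energy, since that carbon already carries two groups. The forecaster reasoned that the trifluoromethyl group should make C9 the electrophilic end. It expected that to suit attack by O7 without strongly helping. For the overall energy, the forecaster reasoned that two new sigma bonds should repay the carbon-carbon pi bond and the weak carbon-sulfur pi bond. It expected the sulfur-oxygen single bond in the ring and the quaternary carbon to hold that gain back.

What follows is electronic energy at ωB97M-V/def2-TZVP on geometries from B3LYP-D3(BJ)/def2-SVP in the gas phase wherever nothing else is named, with each barrier counted from the separated molecules. The calculation finds a 22.7 kcal/mol barrier in electronic energy above the separated molecules at ωB97M-V/def2-TZVP//B3LYP-D3(BJ)/def2-SVP in the gas phase. The blind forecast of 23.0 kcal/mol for the barrier in electronic energy above the separated molecules at ωB97M-V/def2-TZVP//B3LYP-D3(BJ)/def2-SVP in the gas phase was 0.3 kcal/mol too high, which counts as a hit.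

That is one number for one saddle point, and the kind of energy can change. With the zero-point term included, the saddle point shows a 24.2 kcal/mol barrier in electronic energy with zero-point energy above the separated molecules at ωB97M-V/def2-TZVP//B3LYP-D3(BJ)/def2-SVP in the gas phase. Enthalpy comes next, with a 23.4 kcal/mol barrier in enthalpy above the separated molecules at ωB97M-V/def2-TZVP//B3LYP-D3(BJ)/def2-SVP in the gas phase. The harmonic free energy brings a 38.4 kcal/mol barrier in free energy (harmonic, 1 atm) above the separated molecules at ωB97M-V/def2-TZVP//B3LYP-D3(BJ)/def2-SVP in the gas phase. Treating the low modes after Grimme gives a 38.9 kcal/mol barrier in free energy (low modes after Grimme, 1 atm) above the separated molecules at ωB97M-V/def2-TZVP//B3LYP-D3(BJ)/def2-SVP in the gas phase.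

The standard state of a free energy for dissolved molecules is a reference concentration of unit molarity for every species, in place of a reference pressure. On that molar footing the harmonic treatment gives a 36.5 kcal/mol barrier in free energy (harmonic, 1 M) above the separated molecules at ωB97M-V/def2-TZVP//B3LYP-D3(BJ)/def2-SVP in the gas phase. The Grimme treatment of the low modes, on the same footing, gives a 37.0 kcal/mol barrier in free energy (low modes after Grimme, 1 M) above the separated molecules at ωB97M-V/def2-TZVP//B3LYP-D3(BJ)/def2-SVP in the gas phase.

All of these count from the separated molecules. The two partners can also start from the complex that they form, and there the calculation shows a 27.9 kcal/mol barrier in electronic energy above the complex of the two partners at ωB97M-V/def2-TZVP//B3LYP-D3(BJ)/def2-SVP in the gas phase. The harmonic free energy from that complex comes to a 31.9 kcal/mol barrier in free energy (harmonic, 1 atm) above the complex of the two partners at ωB97M-V/def2-TZVP//B3LYP-D3(BJ)/def2-SVP in the gas phase. Counted from the complex of the two partners the barrier in electronic energy at B3LYP-D3(BJ)/def2-SVP in the gas phase is 9.1 kcal/mol higher than counted from the separated molecules. Keep basis-set superposition in mind: with a double-zeta basis, partners that sit close use each other's basis functions, so the complex and the saddle point both come out a few kcal/mol too low relative to the separated molecules.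

Now for where the step leads. The step delivers a reaction energy of -33.5 kcal/mol in electronic energy between the separate, relaxed molecules of the two sides at ωB97M-V/def2-TZVP//B3LYP-D3(BJ)/def2-SVP in the gas phase. The blind forecast of -19.0 kcal/mol for the reaction energy in electronic energy between the separate, relaxed molecules of the two sides at ωB97M-V/def2-TZVP//B3LYP-D3(BJ)/def2-SVP in the gas phase was 14.5 kcal/mol too high. The path delivers a reaction energy of -28.4 kcal/mol in electronic energy between the minima at the two ends of the path at ωB97M-V/def2-TZVP//B3LYP-D3(BJ)/def2-SVP in the gas phase. The path also shows a reaction energy of -34.3 kcal/mol in electronic energy between the minima at the two ends of the path at B3LYP-D3(BJ)/def2-SVP in the gas phase.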